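`n1c2SCC(c3ccc(cc3)SC)=[N:9][n:5]2[c:2](-[c:1]2[cH:3]c(cc([c:6]2[Cl:4])Cl)Cl)[n:8]1`

Start with the rings. A benzene ring with a methylthio group at its para position sits on the carbon of a carbon-nitrogen double bond, N9 being the nitrogen, inside a six-membered ring that also holds a sulfur and a methylene. That six-membered ring shares an edge with a five-membered triazole, with N5 at the fusion, and the triazole carbon C2 carries a chlorinated benzene ring through a single bond. Here is the drawing: `n1c2SCC(c3ccc(cc3)SC)=[N:9][n:5]2[c:2](-[c:1]2[cH:3]c(cc([c:6]2[Cl:4])Cl)Cl)[n:8]1`. The moving part is C2-C1, the single link between the triazole and the chlorinated ring. No bond forms or breaks: this is a rotation about the bond that joins two aromatic rings, through the flat form. Next to the axis, N8 is bare, N5 belongs to a fused ring, C3 bears a hydrogen and C6 bears a chlorine. Going through the plane brings N5 past C3 and N8 past C6.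

The forecaster set aside the meta chlorines as remote, good only for making the aryl ring somewhat electron-poor. The forecaster reasoned that the five-membered ring splayed its outer angles, which eased the crowding, though neither side of the ring was free. In the flat form, Cl4 was pictured against the lone pair of N8, with little hard contact but real electrostatic repulsion, while H3 pressed toward N5 and N9, a tight contact partly rescued by a weak attraction between the polarised hydrogen and the lone pair of N9. Those contacts pushed the rings apart at the start, the forecaster thought, with conjugation across the bond too weak to hold them flatter, and a strong twist became the call. Forcing the rings into one plane then cost the lost relief from both contacts, offset by regained conjugation. That pointed to a moderate barrier, clearly above an unsubstituted aryl and far below a doubly ortho-blocked system.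

Now for the calculation. The coordinates and energies stem from OrbMol v2, which is a neural network potential. Geometry goes first in these notes. The twist about C2-C1 runs from about 65° through 3° in the transition state to about 60°. The guess for the twist at the start, 56°, lay about 9° too narrow. At the transition state the torsion N5-C2-C1-C6 comes to -175°. At the transition state C2-C1 reads 1.48 Å; it is 1.47 Å in the form it leaves and 1.47 Å in the form it reaches. The angle C2-C1-C3 keeps the value 119° from start to end. Two contacts need checking in the passage itself. At the transition state, where N5 meets C3, N9···H3 is down to 2.10 Å. At the transition state, where N8 meets C6, N8···Cl4 is down to 2.87 Å. The passage with N5 facing C6 was not computed. On to the energies. Numbers mean gas-phase electronic energy, counted from the starting form, save where noted. The turn costs a 4.3 kcal/mol barrier in electronic energy, alongside a free energy barrier of 5.5 kcal/mol at 298 K (low modes after Grimme). The path began from a single starting conformer. Now the verdict on the forecast: on the barrier in electronic energy the forecaster named 6.0 kcal/mol, which is 1.7 kcal/mol too high. Start and end get one line too. The end minus the start is 0.2 kcal/mol in electronic energy, too little to call one the lower. In free energy at 298 K the end lies at 0.1 kcal/mol against the start. One last line for these notes, on what stands behind all the numbers. The potential imitates ωB97M-V with def2-TZVPD.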